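`CC[N+:3](=[CH2:9])[O-:4].O=C1OC[CH:1]=[CH:6]1>>CC[N:3]1[CH2:9][C@@H:6]2C(=O)OC[C@@H:1]2[O:4]1`

`C1CC1[N+:3](=[CH2:9])[O-:4].O=C1OC[CH:1]=[CH:6]1>>O=C1OC[C@@H:1]2[O:4][N:3](C3CC3)[CH2:9][C@H:6]12`

As drawn, from left to right, either reaction is a 1,3-dipolar cycloaddition of a nitrone to an alkene.

In both reactions the alkene is the same molecule, `O=C1[CH:6]=[CH:1]CO1`, a five-membered unsaturated lactone whose ring double bond joins C1 and C6. C6 is bonded to the carbonyl carbon, and C1 to the ring methylene carbon that carries the ring oxygen. The dipole in both is a nitrone: a methylene carbon, C9, double-bonded to a positively charged nitrogen, N3, which also bears a negatively charged oxygen, O4. Two bonds form in each reaction, C9-C6 and O4-C1, and none is drawn as breaking. C9-N3 drops to a single bond, C6-C1 drops to a single bond, and the formal charges on N3 and O4 disappear. The one change lies on N3: the ethyl member carries an ethyl group there, the cyclopropyl member a cyclopropyl group. N3 is the dipole's middle atom and takes part in neither new bond. It is directly bonded to C9 and to O4, the two dipole atoms that do, and the varied group stands next to both of them. Each product is a neutral bicycle: a new five-membered ring of N3, C9, C6, C1 and O4, fused along C6-C1 to the lactone ring, with its member's group on N3 and with C6 and C1 as stereocentres.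

Which barrier is the lower is said only for gaps over 1.0 kcal/mol; electronic energy and the gas phase hold for every barrier here; no structure is optimised anew for either level: the geometries are those of B3LYP-D3(BJ)/def2-SVP; the two barriers have one kind of zero: the separated molecules. At B3LYP/def2-SVP one finds a barrier of 10.7 kcal/mol for the ethyl member and of 14.5 kcal/mol for the cyclopropyl member, a gap of 3.8 kcal/mol with the ethyl member as the lower. At B3LYP-D3(BJ)/def2-SVP the barrier is 3.3 kcal/mol for the ethyl member and 6.3 kcal/mol for the cyclopropyl member: the two lie 3.0 kcal/mol apart, and the ethyl member has the lower barrier. The barriers move by -7.4 kcal/mol for the ethyl member and by -8.2 kcal/mol for the cyclopropyl member between B3LYP/def2-SVP and B3LYP-D3(BJ)/def2-SVP; with its sign, as the cyclopropyl member's barrier less the ethyl member's, the gap reads +3.8 kcal/mol and then +3.0 kcal/mol: a move of 0.8 kcal/mol. Across 161 counted pairs of 208 reactions in this class, the sizes of the moves have these medians: 8.5 kcal/mol for a barrier, 0.6 kcal/mol for a gap; for eight of ten gaps the move is 1.1 kcal/mol or less; counted over the 95 pairs whose gap is called at B3LYP/def2-SVP: the same order at B3LYP-D3(BJ)/def2-SVP in 84, the other order in none, too close to call in 11; this pair is one of those counted. If a further pair of this class is in question, the gap at B3LYP-D3(BJ)/def2-SVP is estimated as the gap at B3LYP/def2-SVP, plus or minus 1.1 kcal/mol in eight cases of ten; a single barrier is another matter: its median move, 8.5 kcal/mol, is at least twice the gap's, 0.6 kcal/mol; none of these numbers says how accurate either level is. With 0.8 kcal/mol, the move of this pair's gap lies within the 1.1 kcal/mol that eight of ten keep; the pair's order holds: the ethyl member has the lower barrier at B3LYP/def2-SVP and at B3LYP-D3(BJ)/def2-SVP.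

How often such an estimate holds was counted on some computed cases of the class; for further cases it may hold less often.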